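On seeing the structures, the forecaster's eye goes to the five-membered ring that gives up two of its nitrogens: `FC(F)(F)c1ccc(-[c:6]2[n:9][n:3][n:5](-c3ccccc3)[n:1]2)cc1>>FC(F)(F)c1ccc([C:6]#[N+:1][N-:5]c2ccccc2)cc1.[N:9]#[N:3]`. As drawn, from left to right, this step is a loss of dinitrogen from a 2,5-disubstituted tetrazole to a nitrile imine.

The ring runs C6, N9, N3, N5, N1 and back to C6. C6 carries a benzene ring with a trifluoromethyl group opposite the point of attachment, and N5 carries a plain phenyl group. Two ring bonds have to break, C6-N9 and N5-N3. N9 and N3 leave as dinitrogen, drawn with a triple bond between them. C6, N1 and N5 stay behind as an open chain, with C6 and N1 drawn triply bonded, a formal positive charge on N1 and a formal negative charge on N5. Both aryl groups stay on the atoms that carry them.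

The forecaster reasoned that the price of the step would lie in giving up the stabilisation of the intact ring. It thought that stretching two bonds at once would add to that price. The forecaster judged that only the dinitrogen would be a strongly stabilised fragment, and it reasoned that the nitrile imine would stay a reactive species. To the forecaster, the trifluoromethyl group should pull electrons away and make positive character at C6 harder to build, so the barrier should go up a little against a plain aryl group. The forecaster expected the phenyl group on N5 to spread the negative charge arriving on that nitrogen, which should loosen N5-N3 somewhat. The forecaster reasoned that the ring would have to be substantially disrupted before the fragments could draw any stabilisation of their own. It concluded that the transition state should sit late, with both C6-N9 and N5-N3 long.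

How high is the climb? Barriers are counted from the minimum at the reactant end of the path; unless something else is named they are given in electronic energy, in the gas phase, at ωB97M-V/def2-TZVP//B3LYP-D3(BJ)/def2-SVP. For this step the calculation gives a 48.0 kcal/mol barrier in electronic energy above the minimum at the reactant end of the path at ωB97M-V/def2-TZVP//B3LYP-D3(BJ)/def2-SVP in the gas phase. The blind forecast of 37.0 kcal/mol for the barrier in electronic energy above the minimum at the reactant end of the path at ωB97M-V/def2-TZVP//B3LYP-D3(BJ)/def2-SVP in the gas phase came out 11.0 kcal/mol too low. The whole step comes to a 22.2 kcal/mol reaction energy in electronic energy between the minima at the two ends of the path at ωB97M-V/def2-TZVP//B3LYP-D3(BJ)/def2-SVP in the gas phase.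

Now the geometry of the saddle point, taken one ring bond at a time. The optimised structures have C6-N9 at 1.36 Å at the reactant end of the path and C6-N9 at 1.80 Å at the transition state. The forecast of 2.10 Å for C6-N9 came out 0.30 Å too long. Across the ring, the calculation finds N5-N3 at 1.33 Å at the reactant end of the path and N5-N3 at 2.25 Å at the transition state. The forecast of 2.05 Å for N5-N3 came out 0.20 Å too short.

What motion carries the molecule over the top? The saddle point has a single imaginary frequency of 408i cm-1. C6-N9 makes up 89% of the stretching of the two breaking bonds in the imaginary mode, and N5-N3 makes up 11% of the stretching of the two breaking bonds in the imaginary mode. Along the path the bonds change in one stage.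

How far have the electrons and the bonds moved by that point? The charges are IAO charges and the bond orders are of Wiberg's kind, in the IAO basis, at B3LYP-D3(BJ)/def2-SVP. For one of the two leaving nitrogens the calculation has N3 with a charge of -0.10 e at the reactant end of the path and N3 with a charge of -0.02 e at the transition state. The other one has N9 with a charge of -0.20 e at the reactant end of the path and N9 with a charge of -0.04 e at the transition state. In the ring bonds that break, the saddle point has a bond order of 0.51 for C6-N9 and a bond order of 0.27 for N5-N3. The same structure also has a bond order of 1.83 for C6-N1 and a bond order of 2.56 for N3-N9. C6-N9 has covered 61% of the way to its product bond order, and N5-N3 has covered 79% of the way to its product bond order. On average the two breaking bonds stand at 70% of their change in bond order. The blind forecast that the transition state would be late holds: the saddle point is late.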